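`Fc1c(F)c(F)c(CC[S@@H+:6][SiH2-:9])c(F)c1F>>Fc1c(F)c(F)c(CC[S:6][SiH3:9])c(F)c1F`

`COc1cccc(CC[S@@H+:6][SiH2-:9])c1>>COc1cccc(CC[S:6][SiH3:9])c1`

One class holds both reactions shown: taken from left to right as drawn, either one is a shift of a hydrogen from sulfur to silicon in the Lewis adduct of a silylene with a single thiol molecule, the second half of the insertion into the S-H bond, computed in the gas phase.

The one change between the two structures is the aryl group. The pentafluorophenyl member has a benzene ring with fluorine on all five open positions. The 3-methoxyphenyl member has a benzene ring with one methoxy group, meta to the carbon that bears the chain, and hydrogen on the other four open positions.

On the left-hand side of each reaction stands the charged adduct. S6 carries the chain, H6 and Si9, and has a formal positive charge. Si9 carries two hydrogens and has a formal negative charge.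

On the right-hand side stands a neutral molecule with no formal charges. S6 now carries only the chain and Si9, and Si9 carries three hydrogens, the former H6 among them.

For both reactions the bookkeeping is short. The right-hand side has a new bond, Si9-H6, and S6-H6 is lost.

The aryl group takes no part in this change of bonds. It stands at the other end of the chain from S6, with two methylene carbons between its ring and that atom, on the left-hand side and on the right-hand side alike. It sits neither on S6 or Si9 nor next to either of them.

Two reaction energies within 1.0 kcal/mol of each other are too close to call; otherwise the more negative one is named as the lower; one definition serves both members: right-hand side less left-hand side, taken between the reactant and the product, each at its lowest located minimum; the same structures, optimised at B3LYP-D3(BJ)/def2-SVP, are used for both kinds of energy, and the harmonic frequencies come from that level; the four reaction energies are computed at B3LYP-D3(BJ)/def2-SVP for the gas phase; free energy is meant at 298.15 K, with each molecule as an ideal gas at 1 atm.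

In electronic energy the pentafluorophenyl member shows a reaction energy of -44.6 kcal/mol, the 3-methoxyphenyl member one of -43.9 kcal/mol; neither is named as the lower, since 0.7 kcal/mol is too close to call.

The pentafluorophenyl member has a reaction energy of -43.4 kcal/mol in free energy, the 3-methoxyphenyl member one of -41.4 kcal/mol: the pentafluorophenyl member is lower in reaction energy by 2.0 kcal/mol.

Run the 3-methoxyphenyl member's reaction forwards and the pentafluorophenyl member's backwards, on paper: the energy of that exchange is the 3-methoxyphenyl member's reaction energy less the pentafluorophenyl member's.

From electronic energy to free energy, +1.2 kcal/mol is the shift of the pentafluorophenyl member's reaction energy and +2.5 kcal/mol that of the 3-methoxyphenyl member's; the difference between the two changes by 1.3 kcal/mol, from +0.7 kcal/mol to +2.0 kcal/mol.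

The count for this class covers 123 pairs built from 117 reactions: one reaction energy shifts by 1.2 kcal/mol and a pair's difference by 0.6 kcal/mol (median sizes); in eight pairs out of ten the difference changes by 1.3 kcal/mol at most; of 60 pairs with a lower member in electronic energy, that member is still the lower in free energy in 30, the other one in none, and the call is too close in 30; the pairs counted for the class include this pair.

On a further pair from this class, the difference in free energy can be put equal to the one in electronic energy, a rule that is off by 1.3 kcal/mol or less eight times out of ten; in 30 of the 60 ranked pairs the lower member stays the same; single reaction energies are shifted at least twice as much, 1.2 kcal/mol against 0.6 kcal/mol in the median; the counts compare one setting with the other and give no verdict on the harmonic treatment.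

The rule, applied to this pair, misses by 1.3 kcal/mol, within the 1.3 kcal/mol allowed; the call is too close in electronic energy; in free energy the lower reaction energy belongs to the pentafluorophenyl member.

How often such an estimate holds was counted on some computed cases of the class; for further cases it may hold less often.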